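Which bonds have to be made and broken in `Fc1cccc(C[S:4][O:3][CH2:9][C:2]#[CH:7])c1>>Fc1cccc(C[S@:4]([CH:7]=[C:2]=[CH2:9])=[O:3])c1`? C7-S4 has to form and C9-O3 has to break.

The step drawn here, read from left to right, is a [2,3]-sigmatropic rearrangement of a propargylic sulfenate to an allenyl sulfoxide.

What is the reactant? It is `[CH:7]#[C:2][CH2:9][O:3][S:4]Cc1cccc(F)c1`, a chain of S4, O3, C9, C2 and C7 attached to a benzyl group. The aromatic ring has six carbons and carries a fluorine meta to the benzylic methylene. That methylene is joined to S4, and the other bond of S4 is a single bond to O3. O3 is bonded to C9, a methylene carbon, and C9 is bonded to C2. C2 and C7 are the two carbons of a triple bond; C7 carries one hydrogen and stands at the end of the chain.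

Which atoms are the ends of the bond to be made? They are S4 and C7, with O3, C9 and C2 between them along the chain. At the saddle point the reacting atoms form a ring of five atoms: S4, O3, C9, C2 and C7.

What becomes of the remaining bonds? C2-C9 rises to a double bond, O3-S4 rises to a double bond, and the C7-C2 triple bond becomes a double bond. No bond of the benzyl group is among those that change.

What is new in the product, `[CH2:9]=[C:2]=[CH:7][S@:4](=[O:3])Cc1cccc(F)c1`? S4 now bears a doubly bonded O3, the benzylic methylene and C7, and it is drawn with one defined configuration. C2 carries two double bonds, one to C7 and one to C9, which makes an allene with C9 as its methylene end.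

Barriers from the reactant at its lowest located minimum, in electronic energy, in the gas phase, on geometries optimised at B3LYP-D3(BJ)/def2-SVP.

25.2 kcal/mol at M06-2X/def2-TZVP, 23.5 kcal/mol at ωB97M-V/def2-TZVP: this step's barrier moves by -1.7 kcal/mol between the two.

For that change the class's median is -1.7 kcal/mol over 42 steps computed alike; eight of ten lie between -2.4 kcal/mol and -1.3 kcal/mol; this step lies inside that span.

A next step of this class computed alike: its barrier at M06-2X/def2-TZVP plus the class's median, give or take 0.7 kcal/mol, is what to expect at ωB97M-V/def2-TZVP: it held in eight of ten or more of these steps.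

For this step the sum is 23.5 kcal/mol and the barrier at ωB97M-V/def2-TZVP 23.5 kcal/mol: 0.0 kcal/mol apart, within the allowance; with nothing added the two barriers lie 1.7 kcal/mol apart; this step is itself among the 42 steps counted.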